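When `C[C@@H:3]1[N:4]=[N:6][CH2:2][CH:1]=[C:8]1O[Si](C)(C)C` gives up its two ring nitrogen atoms, which geometry can the double bond at C3 take, and what barrier stands in front of each outcome?

The drawn structure settles the connectivity. The molecule holds a six-membered ring. Going round it, one meets C8, C1, C2, N6, N4 and C3, and C3 is joined back to C8. C8 and C1 share the carbon-carbon double bond of the ring, and C8 also bears the oxygen of the trimethylsilyl ether. C2 is a methylene group. N6 and N4 share the nitrogen-nitrogen double bond. C3 is a stereocentre with a methyl group and one hydrogen.

Two bonds of the ring must break: C3-N4 and C2-N6. The two nitrogen atoms leave as `[N:4]#[N:6]`, where N6-N4 is a triple bond. The four carbon atoms C3, C8, C1 and C2 stay behind as a chain with a diene inside it: C3-C8 rises to a double bond, C1-C2 rises to a double bond, and C8-C1 drops to a single bond. One outcome, with every reacting atom labelled, is `C[Si](C)(C)O[C:8]1=[CH:1][CH2:2][N:6]=[N:4][C@H:3]1C>>C[Si](C)(C)O/[C:8](=[CH:3]\C)[CH:1]=[CH2:2].[N:4]#[N:6]`.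

In the product, C3 carries the methyl group and a hydrogen, and C8 carries the silyl ether oxygen and the vinyl group. Each end of that double bond thus holds two different groups, so two geometries exist. The fork lies here, and the bonds that change are identical on both branches. The Z-alkene path leads to `C=C/C(=C/C)O[Si](C)(C)C`, and the E-alkene path leads to `C=C/C(=C\C)O[Si](C)(C)C`. Both start from the same reactant, and both release the same small molecule.

Three questions stay open. How far has each breaking bond come at each transition state? How high does each saddle point stand above the shared reactant? And what, if anything, sets the two transition states apart?

Progress along the breaking bonds needs a convention: bond orders are Wiberg bond orders in the IAO basis and charges are IAO charges, at B3LYP-D3(BJ)/def2-SVP. Does the Z-alkene transition state stretch C3-N4 ahead of C2-N6, or the reverse? At the Z-alkene transition state, C3-N4 and C2-N6 are about equally far along. Turn now to the other branch: C3-N4 and C2-N6 are about equally far along at the E-alkene transition state.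

Next comes the height of the two saddle points, and both are counted from one common zero. Unless something else is named, an energy here is an electronic energy at ωB97M-V/def2-TZVP on geometries from B3LYP-D3(BJ)/def2-SVP in the gas phase, and a barrier is counted from the reactant at its lowest located minimum. In the calculation, from the Z-alkene path to the E-alkene path the barrier in electronic energy above the reactant at its lowest located minimum at ωB97M-V/def2-TZVP//B3LYP-D3(BJ)/def2-SVP in the gas phase goes up by 5.7 kcal/mol, from 12.6 kcal/mol to 18.3 kcal/mol. With both barriers in hand, the Z-alkene path is favoured over the E-alkene path, of the paths computed.

What sets the two transition states apart? The atoms to inspect are those of the breaking bonds, along with the progress of the bonds themselves. The two paths are about the same in the mean share of their change in bond order that the two breaking bonds have made, the charge on C3, the charge on C2, the charge on N6, the charge on N4 and the synchronicity, all at the transition state.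

The two products offer a further comparison. They share every connection and part only in the geometry about the C3-C8 double bond, and each comes with the same molecule of `N#N`. The reaction energy in electronic energy between the separate, relaxed molecules of the two sides at ωB97M-V/def2-TZVP//B3LYP-D3(BJ)/def2-SVP in the gas phase on the Z-alkene path, -36.7 kcal/mol, is lower than that on the E-alkene path, -35.1 kcal/mol.

One question remains: what do the two barriers look like with the method that supplied the geometries? The barrier in electronic energy above the reactant at its lowest located minimum at B3LYP-D3(BJ)/def2-SVP in the gas phase on the E-alkene path, 14.6 kcal/mol, is higher than that on the Z-alkene path, 9.2 kcal/mol.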